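`CC(=O)[CH2:8][C@@H:2](C(F)(F)F)[O:7][CH:6]=[O:1]`

I start with the drawing. C2 carries the trifluoromethyl group and the ester oxygen O7. C8, its neighbour, holds H8 and the ketone carbonyl. O7 leads to C6, and C6 carries the carbonyl oxygen O1. I write the step out: `CC(=O)[CH2:8][C@@H:2](C(F)(F)F)[O:7][CH:6]=[O:1]>>CC(=O)/[CH:8]=[CH:2]\C(F)(F)F.[O:7]=[CH:6][OH:1]`.

The step drawn here, read from left to right, is an ester pyrolysis (syn elimination of an acid from a carboxylic or carbonic ester).

I commit to the bonds. H8-O1 forms. H8-C8 breaks. C2-O7 breaks. C8-C2 rises to a double bond. O7-C6 rises to a double bond. C6-O1 drops to a single bond. The reacting atoms form a ring of six atoms at the transition state.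

How high should this be? The forecaster reasoned that H8 sits next to a ketone carbonyl and is comparatively acidic. Its transfer to O1 should be eased. The forming double bond would come into conjugation with the ketone, which would stabilise the transition state. The trifluoromethyl group on C2 should oppose any positive character there. The forecaster thought the small formyl hydrogen would make this ester easy to eliminate. The forecaster concluded that the easing effects would outweigh the penalty at C2.

And the overall energy? The forecaster reasoned that the bonds traded should cost energy. Conjugation in the product should help, but the acyl and trifluoromethyl groups on the same side should cost something. The forecaster expected a step that ends uphill.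

Now I need an energy. Energies are given in electronic energy at ωB97M-V/def2-TZVP//B3LYP-D3(BJ)/def2-SVP in the gas phase and a barrier is counted from the reactant at its lowest located minimum, unless something else is named. The calculation finds a barrier that comes to 52.2 kcal/mol above the reactant at its lowest located minimum, in electronic energy at ωB97M-V/def2-TZVP//B3LYP-D3(BJ)/def2-SVP in the gas phase. The blind forecast of 38.0 kcal/mol for the barrier in electronic energy above the reactant at its lowest located minimum at ωB97M-V/def2-TZVP//B3LYP-D3(BJ)/def2-SVP in the gas phase proved 14.2 kcal/mol too low.

Where does the count start? The path has a minimum of its own at the reactant end. Counted from that point, the step has a barrier that comes to 49.7 kcal/mol above the minimum at the reactant end of the path, in electronic energy at ωB97M-V/def2-TZVP//B3LYP-D3(BJ)/def2-SVP in the gas phase.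

Next I keep the structures and change the method. One set of structures, the saddle point and the minima on both sides as optimised at B3LYP-D3(BJ)/def2-SVP, gives a barrier in electronic energy above the reactant at its lowest located minimum in the gas phase of 48.1 kcal/mol at B3LYP-D3(BJ)/def2-SVP, 53.4 kcal/mol at M06-2X/def2-TZVP, 48.9 kcal/mol at PBE0-D3(BJ)/def2-TZVP, 52.6 kcal/mol at ωB97X-D/def2-TZVP and 52.2 kcal/mol at ωB97M-V/def2-TZVP. I compare each against the geometry's own level. Going from B3LYP-D3(BJ)/def2-SVP to M06-2X/def2-TZVP//B3LYP-D3(BJ)/def2-SVP, in electronic energy in the gas phase, raises the barrier, counted from the reactant at its lowest located minimum, by 5.3 kcal/mol. Next, going from B3LYP-D3(BJ)/def2-SVP to ωB97X-D/def2-TZVP//B3LYP-D3(BJ)/def2-SVP, in electronic energy in the gas phase, raises the barrier, counted from the reactant at its lowest located minimum, by 4.5 kcal/mol. Then, going from B3LYP-D3(BJ)/def2-SVP to PBE0-D3(BJ)/def2-TZVP//B3LYP-D3(BJ)/def2-SVP, in electronic energy in the gas phase, moves the barrier, counted from the reactant at its lowest located minimum, by 0.8 kcal/mol: the two values count as about the same.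

Where does the step lead? The step carries a 22.9 kcal/mol reaction energy between the separate, relaxed molecules of the two sides, in electronic energy at ωB97M-V/def2-TZVP//B3LYP-D3(BJ)/def2-SVP in the gas phase. The blind forecast of 9.0 kcal/mol for the reaction energy in electronic energy between the separate, relaxed molecules of the two sides at ωB97M-V/def2-TZVP//B3LYP-D3(BJ)/def2-SVP in the gas phase proved 13.9 kcal/mol too low. The path has a 9.5 kcal/mol reaction energy between the minima at the two ends of the path, in electronic energy at ωB97M-V/def2-TZVP//B3LYP-D3(BJ)/def2-SVP in the gas phase. The path also has a 7.5 kcal/mol reaction energy between the minima at the two ends of the path, in electronic energy at B3LYP-D3(BJ)/def2-SVP in the gas phase.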